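Here is the compound: `c1(cnc([NH:3][C@@H:8]2[CH2:7][NH:2][C@@H:4]([CH2:5][CH2:6]2)[CH3:1])c2cc(-c3ccccc3)sc12)C(=O)N`. Follow it from the phenyl end: the phenyl ring hangs on a thiophene ring, and that ring is fused to a pyridine ring carrying a primary amide. From the pyridine ring, N3 leads to C8, and C8 belongs to the saturated ring we care about, C4-C5-C6-C8-C7-N2, with the methyl group C1 on C4. No bond forms or breaks: this is a piperidine ring leaving its chair. Now read the groups on that ring. In the chair, C1 on C4 is equatorial, N3 on C8 is axial and H2 on N2 is equatorial. Both geometries and energies were produced by the neural network potential OrbMol v2.

The forecaster began from the all-carbon saturated ring and trimmed both its barrier and its twist-boat energy a little, reasoning that the nitrogen, with shorter carbon-nitrogen bonds and a single hydrogen in place of a pair, softened the torsions. C1 was judged a passenger, staying pseudo-equatorial as the ring twisted, with at most a brief eclipsing cost beside H2. N3 was treated as the key group, and its axial post was thought to carry only mild strain, as a syn-axial partner was the lone pair on N2 and the only true syn-axial hydrogen sat on C5. With H2 equatorial, that lone pair lay on the same face as N3, and the hydrogen on N3 was thought able to make a weak contact with it. Twisting would lose that contact but ease the axial strain, and the forecaster let these effects largely cancel, with a slight net gain for the twist-boat. The aromatic group was far off and only had to swing away. The forecaster therefore settled on a barrier a little under the parent value and a twist-boat somewhat nearer the chair than in the parent.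

Now the calculation. A chair lies at the start and a twist-boat at the end. Numbers mean gas-phase electronic energy, counted from the starting form. The ring makes a climb of 10.5 kcal/mol to the saddle point. The path began from one initial conformer. For the barrier the guess stood at 9.8 kcal/mol, 0.7 kcal/mol too low. The end lies 5.7 kcal/mol above the start. The forecast of 4.6 kcal/mol for end minus start came out 1.1 kcal/mol too low. The twist-boat then holds the ring behind a return barrier of 4.8 kcal/mol. The potential was built to copy ωB97M-V/def2-TZVPD. Now the shape of the ring along the path. At the top the ring's puckering amplitude comes to 0.62 Å; it is 0.59 Å in the chair and 0.80 Å in the twist-boat. In the chair the total of the bond angles around N2 is about 335°, at the top 330°, in the twist-boat about 335°. The step stops before the other chair, which was left out. Whether this chair is the lower of the two was not computed.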